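Exam question: follow the step `CCO[C:2](=[CH2:1])[CH2:4][N+:6](C)(C)[O-:5]>>CCO[C:2]([CH2:1][O:5][N:6](C)C)=[CH2:4]` from the reactant end of its path to the product end, and state where the transition state lies and in what order the bonds change.

C1-O5 forms and C4-N6 breaks. The carbon-carbon double bond changes place as well: C1-C2 drops to a single bond, and C2-C4 rises to a double bond. The step drawn here, read from left to right, is a [2,3]-Meisenheimer rearrangement of an allylic amine oxide.

On the left of the arrow, N6 bears the formal positive charge and carries two methyl groups, C4 and the negatively charged oxygen O5. C2 carries the ethoxy group and is joined to C4 and to the methylene end C1. On the right, N6 is neutral and keeps its two methyl groups, and O5 stays bound to it. O5 now links N6 to C1, C4 has become the methylene end, and the ethoxy group remains on C2. O5 and C1 are the two ends of a chain that runs through N6, C4 and C2, so the new bond joins the ends of that chain, while the bond that breaks lies within it.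

The level is B3LYP-D3(BJ)/def2-SVP in the gas phase, the energies are given in electronic energy and a barrier is counted from the minimum at the reactant end of the path, unless something else is named. Bond orders are Wiberg bond orders in the IAO basis.

The atoms to watch on the climb are C1 with O5 and C4 with N6: once 2% of the stretch of the path in which the bonds change lies behind, the electronic energy at B3LYP-D3(BJ)/def2-SVP in the gas phase has come to 3.7 kcal/mol above the minimum at the reactant end of the path; C1-O5 measures 2.78 Å (bond order 0.02), C4-N6 measures 1.61 Å (0.80).

Do C1-O5 and C4-N6 change together or one after the other? Along the path C4-N6 changes before C1-O5. C4-N6 is half changed at 37% of the stretch of the path in which the bonds change, and C1-O5 is half changed at 70% of that stretch.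

Where does the transition state lie? 57% of that stretch lies before the transition state.

Which of the two bonds has come further at that saddle point? C4-N6 is further along than C1-O5 at the transition state.

How far have the two come on average? The two forming and breaking bonds have made 52% of their change in bond order at the transition state, on average: by that measure (under 40% early, over 60% late) it is central; where it lies on the way, in per cent of the stretch, is another measure. Along the path the bonds change in one stage.

How high is the barrier? The calculation gives a barrier of 12.9 kcal/mol at B3LYP-D3(BJ)/def2-SVP in the gas phase, in electronic energy, above the minimum at the reactant end of the path. Beside it stands a barrier of 25.2 kcal/mol at ωB97M-V/def2-TZVP//B3LYP-D3(BJ)/def2-SVP in the gas phase, in electronic energy, above the minimum at the reactant end of the path.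

Back at C1 with O5 and C4 with N6, the saddle point has this geometry: once 57% of the stretch of the path in which the bonds change lies behind, the electronic energy at B3LYP-D3(BJ)/def2-SVP in the gas phase has come to 12.9 kcal/mol above the minimum at the reactant end of the path; C1-O5 measures 2.15 Å (bond order 0.33), C4-N6 measures 2.31 Å (0.26).

From the point at 57% of that stretch the energy has 27.7 kcal/mol yet to fall to the minimum at the product end of the path. The step carries a -14.8 kcal/mol reaction energy at B3LYP-D3(BJ)/def2-SVP in the gas phase, in electronic energy, between the minima at the two ends of the path.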